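Student: How high is the barrier for moving a ring hydrogen of `Cc1c[nH]c(N)c1` onto the ring nitrogen next to it, and what does the transition state look like?

Tutor: Let us begin with what a forecaster thought on seeing only the drawn structures, and take the calculation afterwards. The forecaster pictured a hydrogen hopping between two neighbouring ring atoms. It reasoned that the hydrogen would bridge the carbon and the nitrogen at the top of the path. The bond between those two atoms should stay in place beneath it.

Here is the step with its labels: `Cc1cc(N)[nH:4][cH:3]1>>CC1=[C-:3][NH2+:4]C(N)=C1`. In the reactant, H3 sits on C3, and C3 is bonded to N4, which already carries a hydrogen of its own. C3-H3 breaks and N4-H3 forms. The three reacting atoms make a ring of three atoms at the transition state. In the product `CC1=[C-:3][NH2+:4]C(N)=C1`, N4 is drawn with a positive formal charge and two hydrogens, and C3 with a negative formal charge and no hydrogen. The methyl group stands on the ring carbon on the other side of C3, and the amino group on the ring carbon on the other side of N4.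

From these drawings the forecaster reasoned on. It thought that the product would lie high above the reactant, because the ring's special stabilisation would be given up and charge would be separated. The forecaster argued that the amino group and the positive nitrogen next to the negative carbon could ease this somewhat. The forecaster concluded that the transition state should look like the product, with H3 moved toward N4 and the bond from C3 stretched. It reasoned further that a three-membered arrangement over a fixed ring bond would force short partial bonds and an acute angle. Such a shift should therefore be costly in itself, and the forecaster expected the energy of the product to come on top of that cost. On the lengths, the forecaster guessed that the distance from H3 to the carbon would be the longer of the two.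

Now to the calculation, geometry before energy. The path starts with C3-H3 measuring 1.09 Å at the reactant end of the path. At the saddle point the calculation gives lengths of 1.16 Å for N4-H3 and 1.43 Å for C3-H3 at the transition state. The new bond ends with N4-H3 measuring 1.03 Å at the product end of the path. The saddle point has a single imaginary frequency of 1353i cm-1, and within that motion C3-H3 makes up 62% of the stretching of the two forming and breaking bonds in the imaginary mode.

How far have the bonds changed at that point? A word on the yardstick: the bond orders are of Wiberg's kind, in the IAO basis and the charges are IAO charges, at B3LYP-D3(BJ)/def2-SVP. The calculation gives a bond order of 0.53 for N4-H3 at the transition state and a bond order of 0.33 for C3-H3. The ring bond under the hydrogen shows a bond order of 0.88 for C3-N4. As a fraction of the whole change, on average the two forming and breaking bonds stand at 63% of their change in bond order. As for the sequence, at the transition state, C3-H3 and N4-H3 are about equally far along, and along the path the bonds change in one stage.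

The charges tell where the electrons go. The calculation gives C3 with a charge of -0.13 e at the reactant end of the path and then C3 with a charge of -0.36 e at the transition state. For the migrating atom it gives H3 with a charge of 0.14 e at the reactant end of the path and then H3 with a charge of 0.29 e at the transition state.

Now your question about the height. For the energies, what follows is electronic energy at ωB97M-V/def2-TZVP on geometries from B3LYP-D3(BJ)/def2-SVP in the gas phase wherever nothing else is named, with each barrier counted from the minimum at the reactant end of the path. The calculation gives a barrier of 88.6 kcal/mol in electronic energy above the minimum at the reactant end of the path at ωB97M-V/def2-TZVP//B3LYP-D3(BJ)/def2-SVP in the gas phase. For the whole step it gives a reaction energy of 75.8 kcal/mol in electronic energy between the minima at the two ends of the path at ωB97M-V/def2-TZVP//B3LYP-D3(BJ)/def2-SVP in the gas phase.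

What remains is to go through the guesses one at a time. On the look of the saddle point, the blind forecast that the transition state would be late holds: the transition state is late. On the forming bond, the blind forecast of 1.27 Å for N4-H3 at the transition state came out 0.11 Å too long, which counts as a hit. On the breaking bond, the forecast of 1.38 Å for C3-H3 came out 0.05 Å too short, which counts as a hit. On the height, the blind forecast of 68.0 kcal/mol for the barrier in electronic energy above the minimum at the reactant end of the path at ωB97M-V/def2-TZVP//B3LYP-D3(BJ)/def2-SVP in the gas phase came out 20.6 kcal/mol too low.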